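The bonds to make and break carry their labels in the reaction as drawn: `[H]/[N:5]=[CH:2]\C.O=[CH:7][NH:6]O>>C[C@@H:2]([NH:5][CH:7]=O)[NH:6]O`. C2-N6 and N5-C7 form, and N6-C7 breaks. By its class are meant the steps of two public data sets, computed anew, that share its pattern of bonds formed, broken and changed in order between the same elements.

One molecule, `[H]/[N:5]=[CH:2]\C`, is the simple imine of acetaldehyde. C2 carries a methyl group and one hydrogen and is double-bonded to N5, and N5 carries one hydrogen. The other molecule, `O=[CH:7][NH:6]O`, is a formamide with a hydroxyl group on its nitrogen. C7 carries one hydrogen and a double-bonded oxygen and is joined to N6, and N6 carries one hydrogen and the hydroxyl group.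

Read across the arrow, the formyl unit, C7 with its hydrogen and oxygen, changes nitrogen: it is bonded to N6 on the left and to N5 on the right. In the same step, C2-N5 drops to a single bond. C2, N5, C7 and N6 are the reacting atoms, and at the saddle point they form a four-membered ring. As drawn, every hydrogen stays on the atom that carries it, and the methyl group, the hydroxyl group and the carbonyl oxygen keep their bonds.

The product is `C[C@@H:2]([NH:5][CH:7]=O)[NH:6]O`. C2 now bears four different groups, namely the methyl group, its hydrogen, N5 and N6, and is a new stereocentre, drawn as one mirror form. N5 now bears the formyl group beside its hydrogen, and N6 is now joined to C2, with its hydrogen and hydroxyl group in place.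

Electronic energies in the gas phase, barriers from the separated molecules; both levels on geometries from B3LYP-D3(BJ)/def2-SVP. Between M06-2X/def2-TZVP and ωB97M-V/def2-TZVP this step's barrier moves by -0.7 kcal/mol: from 32.4 kcal/mol to 31.7 kcal/mol. Among the 106 steps of its class computed alike the median move is -0.8 kcal/mol; between -1.7 kcal/mol and 0.0 kcal/mol lie eight of ten: this step lies inside that span. The barrier at M06-2X/def2-TZVP with the class's median added came within 0.9 kcal/mol of the barrier at ωB97M-V/def2-TZVP in eight of ten or more of these steps: allow for as much on a next step of the class. This step's own sum, 31.6 kcal/mol, misses its barrier at ωB97M-V/def2-TZVP by 0.1 kcal/mol: within the allowance; without the median added the miss is 0.7 kcal/mol; this step is itself among the 106 steps counted.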